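Bonds to make in `CC[C:5]1=[CH:4][CH:7]=[CH:9]C1.FC(F)[CH:1]=[O:8]>>CC[C@:5]12C[C@H:9]([CH:7]=[CH:4]1)[O:8][C@@H:1]2C(F)F`: C5-C1 and C9-O8. Both close onto the two ends of the carbon stretch C5, C4, C7, C9 in the five-membered carbon ring of `CC[C:5]1=[CH:4][CH:7]=[CH:9]C1`, the ring that carries the ethyl group on C5. C1 and O8 are the aldehyde carbon and oxygen of `[O:8]=[CH:1]C(F)F`, and C1 also bears the difluoromethyl group. Nothing breaks outright, but the bonding has to reshuffle. C1-O8 drops to a single bond. C5-C4 and C7-C9 each drop to a single bond, and C4-C7 rises to a double bond. In the product `CC[C@@:5]12[CH:4]=[CH:7][C@@H:9](C1)[O:8][C@@H:1]2C(F)F`, C5 and C9 end up joined three ways: through the ring methylene, through C4 and C7, and through C1 and O8.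

The step drawn here, read from left to right, is a hetero-Diels-Alder reaction of a diene with a heterodienophile.

The transition state is endo, and at the saddle point the reacting atoms form a ring of six atoms. The saddle point and the minima on both sides were optimised at B3LYP-D3(BJ)/def2-SVP in the gas phase; every other level here is a single point on those geometries.

Open for me: how high is this barrier at each level, and how far does the number differ from one level to the next? And how far does the reaction energy differ?

The level is B3LYP-D3(BJ)/def2-SVP in the gas phase, the energies are given in electronic energy and a barrier is counted from the separated molecules, unless something else is named. Shifts first, beginning with the level that changes the basis set alone. Going from B3LYP-D3(BJ)/def2-SVP to B3LYP-D3(BJ)/6-31G(d)//B3LYP-D3(BJ)/def2-SVP, in electronic energy in the gas phase, moves the barrier, counted from the separated molecules, by 1.0 kcal/mol: the two values count as about the same. Then come three levels that change functional and basis set at once. Next, going from B3LYP-D3(BJ)/def2-SVP to M06-2X/6-311+G(d,p)//B3LYP-D3(BJ)/def2-SVP, in electronic energy in the gas phase, raises the barrier, counted from the separated molecules, by 3.0 kcal/mol. After that, going from B3LYP-D3(BJ)/def2-SVP to PBE0-D3(BJ)/def2-TZVP//B3LYP-D3(BJ)/def2-SVP, in electronic energy in the gas phase, raises the barrier, counted from the separated molecules, by 1.1 kcal/mol. Finally, going from B3LYP-D3(BJ)/def2-SVP to ωB97X-D/6-311+G(d,p)//B3LYP-D3(BJ)/def2-SVP, in electronic energy in the gas phase, raises the barrier, counted from the separated molecules, by 4.8 kcal/mol.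

Now the barriers themselves, with the starting value in front and the other levels in that same order. On the geometries optimised at B3LYP-D3(BJ)/def2-SVP, the saddle point's and those of the minima on both sides, the barrier in electronic energy above the separated molecules in the gas phase comes to 8.5 kcal/mol at B3LYP-D3(BJ)/def2-SVP, 7.5 kcal/mol at B3LYP-D3(BJ)/6-31G(d), 11.5 kcal/mol at M06-2X/6-311+G(d,p), 9.6 kcal/mol at PBE0-D3(BJ)/def2-TZVP and 13.3 kcal/mol at ωB97X-D/6-311+G(d,p).

Now the other end of the path: product against reactants, same levels, same order. The calculation has a -17.0 kcal/mol reaction energy in electronic energy between the separate, relaxed molecules of the two sides at B3LYP-D3(BJ)/def2-SVP in the gas phase to start with. Next stand a -17.7 kcal/mol reaction energy in electronic energy between the separate, relaxed molecules of the two sides at B3LYP-D3(BJ)/6-31G(d)//B3LYP-D3(BJ)/def2-SVP in the gas phase and a -19.5 kcal/mol reaction energy in electronic energy between the separate, relaxed molecules of the two sides at M06-2X/6-311+G(d,p)//B3LYP-D3(BJ)/def2-SVP in the gas phase. Behind these come a -19.4 kcal/mol reaction energy in electronic energy between the separate, relaxed molecules of the two sides at PBE0-D3(BJ)/def2-TZVP//B3LYP-D3(BJ)/def2-SVP in the gas phase and a -17.0 kcal/mol reaction energy in electronic energy between the separate, relaxed molecules of the two sides at ωB97X-D/6-311+G(d,p)//B3LYP-D3(BJ)/def2-SVP in the gas phase.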